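Notes to self on a four-centre exchange. What the forecaster could see: the two reactants `C=[CH:3][O:1]O` and `C[CH:9]=[CH2:5]`, the product `C=[CH:3][CH:9](C)[CH2:5][O:1]O`, and which bonds change. What it could not see: any number from the calculation.

From the drawn structures alone: C3 is the vinyl carbon that carries O1, and O1 carries the hydroxyl group. In propene, C9 bears the methyl group and C5 is the terminal methylene carbon. Between reactants and product, C9-C3 forms, C5-O1 forms and C3-O1 breaks. The double bond C9-C5 drops to a single bond. The reacting atoms C3, O1, C5 and C9 make a ring of four atoms at the transition state. The product is one molecule.

Now the forecast. The forecaster pictured a trade of one sigma bond and one pi bond for two new sigma bonds inside that small ring. It reasoned that such an exchange is electronically disfavoured, so the barrier should be very high. The forecaster thought that polarisation toward the electronegative O1 would relieve the mismatch only in part. It expected the vinyl group on C3 to give small help through delocalisation. For the geometry, the forecaster expected C3-O1 to be stretched substantially but not severed. It guessed that the forming C5-O1 contact would be slightly longer than the stretched C3-O1. The forecaster judged bond making and bond breaking to be comparably advanced, and it expected only a mild release of energy. The forecaster concluded that the transition state would be central.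

Bond orders (Wiberg, IAO basis) and IAO charges are ours, at B3LYP-D3(BJ)/def2-SVP on the geometries of the RGD1 data set. The saddle point and the energies are that set's own: electronic energies at B3LYP-D3/TZVP in the gas phase, each side as the set optimised it, each molecule on its own. The set assigned the saddle point to this reaction with a trained classifier, and it reports no path followed from it at a DFT level.

Geometry of the ring comes next in these notes. The calculation gives 1.82 Å for C9-C3 and 1.86 Å for C5-O1 and 1.62 Å for C3-O1 at the transition state. For the two bonds to O1: C3-O1 at the transition state, 1.62 Å, is shorter than C5-O1, 1.86 Å. In bond orders the calculation gives C9-C3 with a bond order of 0.61 at the transition state, C5-O1 with a bond order of 0.47 and C3-O1 with a bond order of 0.66. The former double bond appears as C9-C5 with a bond order of 1.23. On how far each has come: C9-C3 has made 60% of its change in bond order, and C5-O1 has made 49% of its change in bond order. For the breaking bond, C3-O1 has made 38% of its change in bond order. Across the set, on average the three forming and breaking bonds stand at 49% of their change in bond order. The charges the calculation gives are O1 with a charge of -0.21 e and C9 with a charge of -0.12 e.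

Then the energies. The calculation gives a 58.2 kcal/mol barrier above the separate reactants. For the whole step it gives a reaction energy of -20.5 kcal/mol. The way back has a 78.7 kcal/mol reverse barrier above the product.

Verdicts, item by item. On the height of the climb: the blind forecast of 60.0 kcal/mol for the barrier was 1.8 kcal/mol too high, which counts as a hit. On the forming bond to oxygen: the blind forecast of 2.05 Å for C5-O1 at the transition state was 0.19 Å too long. On the breaking bond: the forecast of 1.95 Å for C3-O1 was 0.33 Å too long. On the position of the saddle point: the blind forecast that the transition state would be central holds: the saddle point is central.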